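`C[C:3](Cl)=[CH2:7].C1CCC([C:2](=[O:8])[O:6][OH:4])C1`

Barrier notes for this one, starting from the structures. In the alkene, C3 carries a chlorine and a methyl group, and C7 is a methylene end joined to C3 by the double bond. In the peracid, C2 is the carbonyl carbon: O8 is double-bonded to it, a cyclopentyl group is attached to it, and O6 links it to O4, which carries H4.

The step as drawn: `C[C:3](Cl)=[CH2:7].C1CCC([C:2](=[O:8])[O:6][OH:4])C1>>C[C@:3]1(Cl)[CH2:7][O:4]1.C1CCC([C:2]([OH:8])=[O:6])C1`.

The step drawn here, read from left to right, is an epoxidation of an alkene by a peracid (the Prilezhaev reaction).

Reading across the arrow, O4 ends up bonded to both C3 and C7, so a ring closes, with the chlorine and the methyl group on C3. Three bonds form: C7-O4, C3-O4 and H4-O8. Two break: O4-O6 and O4-H4. C7-C3 drops to a single bond. On the acid side, O6-C2 rises to a double bond and C2-O8 drops to a single bond.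

How high is the saddle point of this step? And which number do I write down as "the barrier", given that one saddle point can be quoted in several kinds of energy?

The level is ωB97M-V/def2-TZVP//B3LYP-D3(BJ)/def2-SVP in the gas phase and the energies are given in electronic energy, unless something else is named; a barrier is counted from the separated molecules.

The starting entry in my notes is what the calculation finds for the saddle point, a barrier of 27.2 kcal/mol above the separated molecules, in electronic energy at ωB97M-V/def2-TZVP//B3LYP-D3(BJ)/def2-SVP in the gas phase. Next comes a barrier of 26.9 kcal/mol above the separated molecules, in electronic energy with zero-point energy at ωB97M-V/def2-TZVP//B3LYP-D3(BJ)/def2-SVP in the gas phase. One rung on stands a barrier of 27.0 kcal/mol above the separated molecules, in enthalpy at ωB97M-V/def2-TZVP//B3LYP-D3(BJ)/def2-SVP in the gas phase.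

What happens on the rung after that? The calculation has a barrier of 38.0 kcal/mol above the separated molecules, in free energy (harmonic, 1 atm) at ωB97M-V/def2-TZVP//B3LYP-D3(BJ)/def2-SVP in the gas phase. For the record, on the geometry level, at B3LYP-D3(BJ)/def2-SVP in the gas phase, free energy (harmonic, 1 atm) in place of electronic energy raises the barrier, counted from the separated molecules, by 10.8 kcal/mol.

The next treatment takes each vibration's entropy between that of a harmonic oscillator and that of a free rotor, closer to the rotor the softer the vibration, and every other term stays harmonic.

That treatment brings a barrier of 39.5 kcal/mol above the separated molecules, in free energy (low modes after Grimme, 1 atm) at ωB97M-V/def2-TZVP//B3LYP-D3(BJ)/def2-SVP in the gas phase.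

The standard state is the remaining switch. In the harmonic treatment it leaves a barrier of 36.1 kcal/mol above the separated molecules, in free energy (harmonic, 1 M) at ωB97M-V/def2-TZVP//B3LYP-D3(BJ)/def2-SVP in the gas phase. With the Grimme treatment the entry is a barrier of 37.6 kcal/mol above the separated molecules, in free energy (low modes after Grimme, 1 M) at ωB97M-V/def2-TZVP//B3LYP-D3(BJ)/def2-SVP in the gas phase.

Where does the step lead?

The step shows a reaction energy of -53.0 kcal/mol between the minima at the two ends of the path, in electronic energy at B3LYP-D3(BJ)/def2-SVP in the gas phase.

The step has a reaction energy of -53.2 kcal/mol between the minima at the two ends of the path, in electronic energy at ωB97M-V/def2-TZVP//B3LYP-D3(BJ)/def2-SVP in the gas phase.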